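I start from the bonds in `O=C[C:8]([CH:9]=[CH2:7])=[CH2:2].FC[CH:4]=[O:3]>>O=C[C:8]1=[CH:9][CH2:7][C@H:4](CF)[O:3][CH2:2]1`: C7-C4 has to form, and C2-O3 has to form. As drawn, no bond breaks outright. C8-C2 drops to a single bond. C7-C9 drops to a single bond. C4-O3 drops to a single bond. C9-C8 rises to a double bond. The step drawn here, read from left to right, is a hetero-Diels-Alder reaction of a diene with a heterodienophile. I check the ring of the drawn product: C2, C8, C9, C7, C4 and O3, six atoms, with the formyl group on C8 and the fluoromethyl group on C4.

Now the saddle point. Its reacting atoms form a ring of six atoms, and its shape is exo. I take its geometry, and those of the minima on both sides, from optimisation at B3LYP-D3(BJ)/def2-SVP. Every other level here is a single point on those geometries.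

Two questions are open. How high is the barrier at the level of the geometry? And how far does the number differ from level to level, for this one saddle point? Unless the sentence names something else, read every energy as electronic energy at B3LYP-D3(BJ)/def2-SVP in the gas phase and every barrier as measured from the separated molecules. The calculation gives a barrier of 14.9 kcal/mol in electronic energy above the separated molecules at B3LYP-D3(BJ)/def2-SVP in the gas phase. For the two ends of the step I have a reaction energy of -34.0 kcal/mol in electronic energy between the separate, relaxed molecules of the two sides at B3LYP-D3(BJ)/def2-SVP in the gas phase. I keep those two numbers as my reference.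

Next I take M06-2X/6-311+G(d,p). The saddle point now carries a barrier of 19.1 kcal/mol in electronic energy above the separated molecules at M06-2X/6-311+G(d,p)//B3LYP-D3(BJ)/def2-SVP in the gas phase. Between the two ends I get a reaction energy of -35.4 kcal/mol in electronic energy between the separate, relaxed molecules of the two sides at M06-2X/6-311+G(d,p)//B3LYP-D3(BJ)/def2-SVP in the gas phase. What is the shift against my reference? In electronic energy in the gas phase, the change from B3LYP-D3(BJ)/def2-SVP to M06-2X/6-311+G(d,p)//B3LYP-D3(BJ)/def2-SVP raises the barrier, counted from the separated molecules, by 4.2 kcal/mol.

One basis set on, at M06-2X/def2-TZVP, I ask the same three things. For the saddle point I get a barrier of 20.1 kcal/mol in electronic energy above the separated molecules at M06-2X/def2-TZVP//B3LYP-D3(BJ)/def2-SVP in the gas phase. The two ends of the step stand at a reaction energy of -34.8 kcal/mol in electronic energy between the separate, relaxed molecules of the two sides at M06-2X/def2-TZVP//B3LYP-D3(BJ)/def2-SVP in the gas phase. And the shift? In electronic energy in the gas phase, the change from B3LYP-D3(BJ)/def2-SVP to M06-2X/def2-TZVP//B3LYP-D3(BJ)/def2-SVP raises the barrier, counted from the separated molecules, by 5.2 kcal/mol.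

The remaining level is ωB97X-D/def2-SVP, and it keeps the basis set of the geometry's level. Here the saddle point carries a barrier of 18.8 kcal/mol in electronic energy above the separated molecules at ωB97X-D/def2-SVP//B3LYP-D3(BJ)/def2-SVP in the gas phase. Across the step I find a reaction energy of -39.2 kcal/mol in electronic energy between the separate, relaxed molecules of the two sides at ωB97X-D/def2-SVP//B3LYP-D3(BJ)/def2-SVP in the gas phase. One shift is still open. In electronic energy in the gas phase, the change from B3LYP-D3(BJ)/def2-SVP to ωB97X-D/def2-SVP//B3LYP-D3(BJ)/def2-SVP raises the barrier, counted from the separated molecules, by 3.9 kcal/mol.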